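Start at the reactant end of the path, before any bond has started to change, with one neutral molecule: `O=[c:9]1[o:6][c:7](-c2ccc(-c3cccnc3)cc2)[n:2][s:4]1`. The whole step as drawn is `O=[c:9]1[o:6][c:7](-c2ccc(-c3cccnc3)cc2)[n:2][s:4]1>>O=[C:9]=[O:6].c1cncc(-c2ccc([C:7]#[N+:2][S-:4])cc2)c1`. The step drawn here, read from left to right, is a loss of carbon dioxide from a 1,3,4-oxathiazol-2-one to a nitrile sulfide.

Ring walk for later me, the labels being easy to scramble. The ring has five atoms. C9 carries the carbonyl oxygen, an atom outside the ring with no label of its own. From C9 the ring runs to O6, then to C7, then to N2, then to S4, and S4 closes back onto C9. Written with localised bonds, C7 and N2 share the double bond of the ring. So C9 has three heteroatoms around it: the carbonyl oxygen, O6 and S4. C7 has O6, N2 and the carbon of an aryl group.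

Now what is attached at the reacting atoms. C7 bears a benzene ring, and the para position of that ring carries a pyridine ring, joined through the carbon meta to the pyridine nitrogen. That biaryl group is the one substituent on the five-membered ring. N2 and S4 each have just their two ring neighbours, and O6 likewise. C9 has the carbonyl oxygen and nothing else beyond the ring. There is no hydrogen on any ring atom.

Now the bonds. Two bonds break, C7-O6 and S4-C9, and both are ring bonds. Cutting them frees a unit of three atoms: C9, O6 and the carbonyl oxygen. That unit is carbon dioxide, and C9-O6 rises to a double bond in it. The atoms left behind form an open chain: the biaryl group, C7, N2, S4. No bond forms between atoms that started apart. C7-N2 is drawn as a triple bond in this nitrile sulfide, with a formal positive charge on N2 and a formal negative charge on S4, so the product is neutral overall. N2 stays bonded to S4, and C7 keeps its biaryl group. One molecule goes in and two come out, carbon dioxide and the nitrile sulfide, which holds the entire biaryl group.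

A bond's progress is the share made of its change in Wiberg bond order from end to end of the path; the energies, electronic, in the gas phase, at B3LYP-D3(BJ)/def2-SVP, count from the minimum at the reactant end of the path. 33.9 kcal/mol is the barrier, +8.5 kcal/mol the reaction energy. At the saddle point C7-O6 measures 2.05 Å (bond order 0.27) and S4-C9 measures 2.20 Å (bond order 0.52). On the mean the two breaking bonds have come 62% of their way at the saddle point; the 44 steps of its class computed alike show a median of 62%, eight of ten between 61% and 63%: this step lies at that median. Halved at the median of their reaction energies, +8.6 kcal/mol, these steps show a median of 62% at the saddle points of the less uphill half and of 62% in the other half: within a point of each other: in this class the two halves do not part; this step is of the less uphill half. Its class beside two others computed alike, in the order of their median reaction energies; each gives that median and the median of how far the bonds have come at the saddle points: 1,461 steps of the kind a 1,3-dipolar cycloaddition of a nitrile oxide to an alkene: -34.6 kcal/mol, 26%; 90 steps of the kind a [3,3]-sigmatropic rearrangement of an allylic imidate to an amide (the Overman type): -19.1 kcal/mol, 45%; this step's own class, 44 steps: +8.6 kcal/mol, 62%. Of every 100 steps of this step's class 100 have the bond in C7-O6's place further along at the saddle point, 0 the one in S4-C9's place, and in 0 the two are level or no call can be made; in this step C7-O6 is the further along. Within one point of the median of this step's class: there lie eight of ten or more of its steps, and so much a next step of the class has to allow for. With the geometries unchanged, a better level, ωB97M-V/def2-TZVP, gives this step a barrier of 41.5 kcal/mol and a reaction energy of +17.5 kcal/mol. At ωB97M-V/def2-TZVP the median reaction energy for this step's class would be about +18 kcal/mol in place of +8.6 kcal/mol. At ωB97M-V/def2-TZVP the median reaction energy for the 1,3-dipolar cycloaddition of a nitrile oxide to an alkene would be about -45 kcal/mol in place of -34.6 kcal/mol.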